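`CO[CH:4]=[C:8]=O.CC(C(C)C)=[C:5]=[O:3]`

A methoxy group and one hydrogen sit on C4 of the first ketene, and C4 is double-bonded to C8, the central ketene carbon. In the second ketene, C5 is double-bonded to O3, and the carbon next to C5 carries a methyl group and an isopropyl group. As drawn, the reaction is `CO[CH:4]=[C:8]=O.CC(C(C)C)=[C:5]=[O:3]>>CO[C@H:4]1[C:8](=O)[O:3]/[C:5]1=C(\C)C(C)C`. Two bonds form, C4-C5 and C8-O3, and C4-C8 and C5-O3 each drop to a single bond. The product holds a four-membered ring with an exocyclic double bond to the carbon bearing the methyl and isopropyl groups. The step drawn here, read from left to right, is a [2+2] cycloaddition of two ketenes to a 4-alkylidene beta-lactone (the diketene type).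

From the structures, C4 would be the nucleophilic end of its ketene, but the forecaster mistakenly put this down to the methoxy group pushing electron density onto it: the polarity is the ketene's own, and a π donor on C4 pushes density towards C8. C5 should be the electrophilic site of the other ketene. The methoxy group was expected to lower the barrier. The two alkyl groups should make C5 less electrophilic. The forecaster judged that lending its carbon-oxygen bond would be the less favourable mode for the dialkyl partner. The forecaster expected a barrier somewhat below that of an unactivated ketene pair. On the reaction energy the forecaster reasoned that the ketene units would be high in energy, so that the step should run downhill. It expected the four-membered ring and the tetrasubstituted exocyclic alkene to eat into that gain.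

How high is the climb? What follows is electronic energy at ωB97M-V/def2-TZVP on geometries from B3LYP-D3(BJ)/def2-SVP in the gas phase wherever nothing else is named, with each barrier counted from the separated molecules. The calculation gives a barrier of 15.8 kcal/mol in electronic energy above the separated molecules at ωB97M-V/def2-TZVP//B3LYP-D3(BJ)/def2-SVP in the gas phase. For this saddle point, the blind forecast of 26.0 kcal/mol for the barrier in electronic energy above the separated molecules at ωB97M-V/def2-TZVP//B3LYP-D3(BJ)/def2-SVP in the gas phase was 10.2 kcal/mol too high.

The same saddle point can be counted a second way. This second count yields a barrier of 18.4 kcal/mol in electronic energy above the complex of the two partners at ωB97M-V/def2-TZVP//B3LYP-D3(BJ)/def2-SVP in the gas phase. The gap between the two zeros can also be read at the setting used for the geometries. There, counted from the complex of the two partners the barrier in electronic energy at B3LYP-D3(BJ)/def2-SVP in the gas phase is 5.3 kcal/mol higher than counted from the separated molecules. One caution: in a basis of this size each partner borrows the other's basis functions once the two are close, which lowers the complex and the transition state by a few kcal/mol against the separated molecules (basis-set superposition).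

The next question concerns the level of theory. Across the same structures, the barrier in electronic energy above the separated molecules in the gas phase, always with the saddle point and the minima on both sides as optimised at B3LYP-D3(BJ)/def2-SVP, comes to 12.2 kcal/mol at B3LYP-D3(BJ)/def2-SVP, 17.2 kcal/mol at B3LYP/6-31G(d), 14.2 kcal/mol at M06-2X/6-31G(d), 17.4 kcal/mol at M06-2X/def2-TZVP and 15.8 kcal/mol at ωB97M-V/def2-TZVP. Measured against the geometries' own level, going from B3LYP-D3(BJ)/def2-SVP to B3LYP/6-31G(d)//B3LYP-D3(BJ)/def2-SVP, in electronic energy in the gas phase, raises the barrier, counted from the separated molecules, by 5.0 kcal/mol. In the same way, going from B3LYP-D3(BJ)/def2-SVP to M06-2X/6-31G(d)//B3LYP-D3(BJ)/def2-SVP, in electronic energy in the gas phase, raises the barrier, counted from the separated molecules, by 1.9 kcal/mol, and going from B3LYP-D3(BJ)/def2-SVP to M06-2X/def2-TZVP//B3LYP-D3(BJ)/def2-SVP, in electronic energy in the gas phase, raises the barrier, counted from the separated molecules, by 5.2 kcal/mol.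

Where does the step lead? The path has a reaction energy of -39.4 kcal/mol in electronic energy between the minima at the two ends of the path at ωB97M-V/def2-TZVP//B3LYP-D3(BJ)/def2-SVP in the gas phase. The same minima show a reaction energy of -36.4 kcal/mol in electronic energy between the minima at the two ends of the path at B3LYP-D3(BJ)/def2-SVP in the gas phase. The two sides come to a reaction energy of -42.0 kcal/mol in electronic energy between the separate, relaxed molecules of the two sides at ωB97M-V/def2-TZVP//B3LYP-D3(BJ)/def2-SVP in the gas phase. The blind forecast of -18.0 kcal/mol for the reaction energy in electronic energy between the separate, relaxed molecules of the two sides at ωB97M-V/def2-TZVP//B3LYP-D3(BJ)/def2-SVP in the gas phase was 24.0 kcal/mol too high.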